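Note to self on what the forecaster could see and what not. It saw the two reactants, `C[C:3](=[O:6])[CH2:4][CH2:2]O` and `C[C-:5]=[NH2+:1]`, the product `[H]/[N:1]=[C:5](\C)[CH2:4][C:3](C)([OH:6])[CH2:2]O`, the list of bonds that change, and the level and medium of the calculation. It saw no number of the calculation: no geometry of the saddle point, no energy.

What the drawings alone say. In the hydroxy ketone, C3 is the carbonyl carbon and carries O6. C4 is the methylene next to it, and C2 is the methylene that bears the hydroxyl group. In the small reactant, C5 has a formal negative charge and N1 a formal positive charge, and H1 sits on N1. Between reactants and product three bonds form and two break. C4-C5 forms. C3-C2 forms. O6-H1 forms. C2-C4 breaks. N1-H1 breaks. C3-O6 drops to a single bond. The reacting atoms make a ring of seven at the transition state, and the product side is one molecule, an imine with a tertiary alcohol.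

Now the forecast. The forecaster reasoned that C5 is strongly nucleophilic and that H1 is acidic. It reasoned that an attack on the saturated C4, with C2 shifting over to C3, should cost more than an ordinary addition to a carbonyl group. The forecaster thought the step strongly exothermic because a charge-separated reactant is consumed and a neutral product results, and it expected this to pull the barrier down. For C4-C5 it expected a bond still long at the transition state, since C5 would have to approach while C2 departs. The forecaster argued that O6 would pick up negative charge only as the carbonyl pi bond breaks, so N1-H1 should be stretched only slightly. With the carbon skeleton thought to be in the middle of its change and the proton early, the forecaster concluded that the transition state would be central.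

Next, what the calculation gives, geometry before energies. The saddle point shows 2.28 Å for C4-C5 and 2.07 Å for C3-C2 and 1.85 Å for O6-H1 and 2.23 Å for C2-C4 and 1.03 Å for N1-H1 at the transition state. A word on terms: by bond order is meant the Wiberg bond order in the IAO basis, by charge the IAO charge, at B3LYP-D3(BJ)/def2-SVP on the data set's geometries. On the carbon skeleton: C2-C4 stands at 70% of its change in bond order at the transition state, while C4-C5 stands at 34% of its change in bond order and C3-C2 stands at 37% of its change in bond order. On the proton: N1-H1 stands at 13% of its change in bond order, and O6-H1 stands at 11% of its change in bond order. The carbonyl group shows a C3-O6 bond order of 1.34, with O6 with a charge of -0.62 e. Averaged over the set, the several forming and breaking bonds have made 33% of their change in bond order on average, and the calculation gives a synchronicity of 0.68 at the transition state.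

For the energies, the convention: what follows is electronic energy at B3LYP-D3/TZVP in the gas phase wherever nothing else is named, with each barrier counted from the separate reactants, each as the data set optimised it on its own. The RGD1 data set reports no path followed from this saddle point at a DFT level; it assigned the saddle point to this reaction with a trained classifier; the energies, at B3LYP-D3/TZVP, are the set's own, and the bond orders and charges are ours, at B3LYP-D3(BJ)/def2-SVP on the set's geometries. The calculation gives a barrier in electronic energy at B3LYP-D3/TZVP in the gas phase (above the separate reactants, each as the data set optimised it on its own) that comes to 43.2 kcal/mol. For the step as a whole it gives a -46.4 kcal/mol reaction energy in electronic energy at B3LYP-D3/TZVP in the gas phase (between the molecules of the two sides, each as the data set optimised it on its own). The way back has an 89.6 kcal/mol reverse barrier in electronic energy at B3LYP-D3/TZVP in the gas phase (above the product as the data set optimised it on its own).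

Verdicts, item by item. On the barrier: the blind forecast of 42.0 kcal/mol for the barrier in electronic energy at B3LYP-D3/TZVP in the gas phase (above the separate reactants, each as the data set optimised it on its own) lies 1.2 kcal/mol under the calculated value and counts as a hit. On the new carbon-carbon bond: the blind forecast of 2.20 Å for C4-C5 at the transition state is 0.08 Å shorter than the calculated value and counts as a hit. On the bond from nitrogen to the proton: the forecast of 1.15 Å for N1-H1 is 0.12 Å longer than the calculated value and counts as a hit. On the position of the transition state: the blind forecast that the transition state would be central does not hold: the transition state is early.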